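Notes on this step, starting from the drawing: `O=[S:4]1(=O)[CH2:1][CH:6]=[CH:7][C@@H:2]1c1ccc(C(F)(F)F)cc1>>O=[S:4]=O.FC(F)(F)c1ccc(/[CH:2]=[CH:7]\[CH:6]=[CH2:1])cc1`. The reactant is a five-membered ring made of S4, C1, C6, C7 and C2. S4 is a sulfone sulfur: it carries two oxo groups, and its two remaining bonds go to C1 and C2. C1 is a methylene, bonded to two hydrogens, S4 and C6. C2 is the substituted carbon: it carries one hydrogen and a phenyl ring with the trifluoromethyl group at its para position, and it is a stereocentre as drawn. The ring's one double bond lies between C6 and C7, so each carbon on sulfur is allylic, and C2 is benzylic as well. The two ends of the ring are therefore different as drawn, one bearing the aryl group and the other bearing hydrogens alone.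

Now the right-hand side. The sulfur leaves with its two oxygens as sulfur dioxide, and the four carbons stay behind as an open-chain diene, with the aryl group on one terminus and a methylene on the other. C1-S4 breaks and C2-S4 breaks, so two bonds break and none forms. Within the chain, C1-C6 rises to a double bond, C7-C2 rises to a double bond, and C6-C7 drops to a single bond. The stereocentre is gone in the product, where C2 is an alkene carbon. The diene is drawn cis across C7-C2, with the aryl ring and C6 on the same side. As drawn, the aryl ring and its trifluoromethyl group stay as they are. How high is the saddle point on the way from the ring to sulfur dioxide and the diene?

No structure was relaxed in a solvent: each number there rests on single points at the gas-phase geometries and is set against the gas phase; energies are electronic, at B3LYP-D3(BJ)/def2-SVP, the barrier counted from the minimum at the reactant end of the path; 0.5 kcal/mol or less counts as about the same. The calculation finds a barrier of 18.7 kcal/mol in the gas phase for this loss of sulfur dioxide. In the conductor-like model acetonitrile raises the barrier by 1.8 kcal/mol and toluene raises it by 1.1 kcal/mol. In SMD acetonitrile raises the barrier by 1.8 kcal/mol and toluene raises it by 0.8 kcal/mol. The conductor-like model and SMD lie within 0.5 kcal/mol of each other in the barrier, for each solvent. By charge is meant the IAO charge. The labelled atoms are S4 and the four chain carbons C1, C6, C7 and C2; at them C1-S4 and C2-S4 break, C1-C6 rises to a double bond, C7-C2 rises to a double bond, and C6-C7 drops to a single bond. Signs aside, the labelled atoms bear 0.62 e less charge at the transition state than at the reactant end of the path. Of every 100 steps computed alike whose labelled atoms bear over 0.10 e less charge, signs aside, at the transition state, acetonitrile in the conductor-like model lowers the barrier in 31, leaves it about the same in 35 and raises it in 34: this step is one of the 34 with the higher barrier; in SMD acetonitrile raises this step's barrier. B3LYP-D3(BJ)/def2-SVP puts this step's gas-phase barrier too low: on the same geometries ωB97M-V/def2-TZVP gives 34.0 kcal/mol.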